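The groups on the ring come into view in `CC[c:2]1[n:6][n:4](CC)[c:8](=O)[o:1]1>>CC[C:2]#[N+:6][N-:4]CC.O=[C:8]=[O:1]`: an ethyl group sits on ring carbon C2, another ethyl group sits on ring nitrogen N4, and ring carbon C8, between N4 and O1, carries a carbonyl oxygen. As drawn, from left to right, this step is a loss of carbon dioxide from a 1,3,4-oxadiazol-2(3H)-one to a nitrile imine. The starting material is a five-membered ring with its atoms in the order O1, C2, N6, N4, C8, so it holds two neighbouring nitrogens and one ring oxygen. C2 is bonded to O1 and N6, and N6 carries no substituent. The ring is cut at two places: C2-O1 breaks and N4-C8 breaks. One fragment holds C8, O1 and the carbonyl oxygen; the other holds C2, N6, N4 and both ethyl groups. In `O=[C:8]=[O:1]`, C8 has a double bond to O1 and a double bond to the carbonyl oxygen. In `CC[C:2]#[N+:6][N-:4]CC`, C2 is joined to N6 by a triple bond and bears its ethyl group, N6 carries a formal positive charge, and N4 carries a formal negative charge along with its ethyl group. On geometries from B3LYP-D3(BJ)/def2-SVP throughout: electronic energies in the gas phase, with barriers from the reactant at its lowest located minimum. This step's barrier is 57.8 kcal/mol at M06-2X/def2-TZVP and 59.3 kcal/mol at ωB97M-V/def2-TZVP: it moves by +1.5 kcal/mol. The moves of 111 steps computed alike in its class have the median +0.9 kcal/mol; eight of ten of those steps lie between +0.5 kcal/mol and +1.5 kcal/mol: this step lies at the upper edge of that span. For a next step of this class computed alike, add the class's median to its barrier at M06-2X/def2-TZVP and allow 0.6 kcal/mol either way for the barrier at ωB97M-V/def2-TZVP: among the steps counted the allowance covered eight of ten or more. With no median added, this step's two barriers, 57.8 kcal/mol and 59.3 kcal/mol, are 1.5 kcal/mol apart; the median puts the sum at 58.7 kcal/mol, a distance of 0.6 kcal/mol: within the allowance. The 111 steps counted include this step.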